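In `CC(C)/[N:9]=[C:7](\C)[N-:8][N+:1]#[C:4]C1CCC1>>CC(C)[n:9]1[c:7](C)[n:8][n:1][c:4]1C1CCC1` one bond has to be made, C4-N9, and none has to break. As drawn, from left to right, this step is a ring closure of an N-imidoyl nitrile imine to a 4H-1,2,4-triazole. The new bond joins the two ends of an open chain of atoms: N9, C7, N8, N1 and C4. At one end, N9 carries an isopropyl group and is drawn with a double bond to C7, which bears a methyl group. At the other end, C4 carries a cyclobutyl ring and is drawn with a triple bond to N1. N1 has the formal positive charge and N8 the formal negative charge, and N8-C7 is drawn as a single bond. In the product `C[c:7]1[n:8][n:1][c:4](C2CCC2)[n:9]1C(C)C` the chain has become a five-membered triazole ring. C4-N1, C7-N9 and N8-C7 now lie in that ring.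

Bond orders are Wiberg bond orders in the IAO basis and charges are IAO charges, at B3LYP-D3(BJ)/def2-SVP. How far apart do C4 and N9 stand at the saddle point, how much of the new bond exists there, and what has become of the bonds along the chain? The saddle point shows a C4-N9 distance of 2.51 Å at the transition state, and the path ends with a C4-N9 distance of 1.39 Å at the product end of the path. The calculation assigns C4-N9 with a bond order of 0.17 at the transition state, and C4-N9 stands at 10% of its change in bond order. The transition state is early. Along the chain, the same structure has C4-N1 with a bond order of 2.27 at the transition state, C7-N9 with a bond order of 1.69 and N8-C7 with a bond order of 1.17. Along the path the bonds change in one stage.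

What do the two atoms of the new bond carry in charge on the way to the saddle point? The carbon end has a charge of 0.06 e on C4 at the reactant end of the path and a charge of 0.14 e on C4 at the transition state. The nitrogen end has a charge of -0.40 e on N9 at the reactant end of the path and a charge of -0.38 e on N9 at the transition state.

How high is the barrier, and where does the step end? What follows is electronic energy at ωB97M-V/def2-TZVP on geometries from B3LYP-D3(BJ)/def2-SVP in the gas phase, with each barrier counted from the reactant at its lowest located minimum, wherever nothing else is named. The climb to the saddle point comes out as a barrier of 1.6 kcal/mol at ωB97M-V/def2-TZVP//B3LYP-D3(BJ)/def2-SVP in the gas phase, in electronic energy, above the reactant at its lowest located minimum. For the whole step, the calculation gives a -61.9 kcal/mol reaction energy at ωB97M-V/def2-TZVP//B3LYP-D3(BJ)/def2-SVP in the gas phase, in electronic energy, between the reactant and the product, each at its lowest located minimum.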